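`O[C@H:5]1[CH2:3]N[C@H:2]1[CH:1]=[O:9]`

Hydroxyl on C5, formyl on C2, both on a four-membered ring, as drawn: `O[C@H:5]1[CH2:3]N[C@H:2]1[CH:1]=[O:9]>>O[CH:5]=[CH:3]N[CH:2]=[CH:1][OH:9]`. In this step a hydrogen-oxygen bond forms, a carbon-carbon bond breaks, a carbon-hydrogen bond breaks, two carbon-carbon single bonds become double bonds and a carbon-oxygen double bond becomes a single bond; the steps of its class, steps that start from one molecule, taken from two public data sets and computed anew, all share this pattern of bonds between the same elements. For the class it counts which bonds change and which of them share an atom, nothing else in the molecule; no member has more than 10 non-hydrogen atoms. The reactant is a saturated ring of C5, C3, the ring nitrogen and C2, with C5 and C2 bonded to each other and the nitrogen bearing one hydrogen. C5 and C2 are stereocentres as drawn, each with one hydrogen. C3 is a methylene carbon between C5 and the nitrogen, and H3 is one of its two hydrogens. The formyl group outside the ring is C1 double-bonded to O9. C5-C2 breaks, and the ring opens there. C3-H3 breaks and O9-H3 forms, which carries H3 from carbon to the formyl oxygen. C5-C3 rises to a double bond, C2-C1 rises to a double bond, and C1-O9 drops to a single bond. At the saddle point the reacting atoms H3, C3, C5, C2, C1 and O9 form a ring of six atoms. New in the product: an open chain with no stereocentre, in which the nitrogen bears two hydroxyvinyl arms, and O9 is a hydroxyl oxygen on C1. Counted from the minimum at the reactant end of the path: electronic energies, gas phase, geometries from B3LYP-D3(BJ)/def2-SVP throughout. The barrier of this step: 47.2 kcal/mol at B3LYP/def2-SVP; 47.0 kcal/mol at B3LYP-D3(BJ)/def2-SVP; the move, -0.2 kcal/mol. Its class, 32 steps computed alike, has a median of -0.8 kcal/mol for that change, with eight of ten from -1.2 kcal/mol to -0.2 kcal/mol: this step lies at the upper edge of that span. A next step of this class computed alike: its barrier at B3LYP/def2-SVP plus the class's median, give or take 0.6 kcal/mol, is what to expect at B3LYP-D3(BJ)/def2-SVP: it held in eight of ten or more of these steps. Taken as it is, this step's barrier at B3LYP/def2-SVP misses the one at B3LYP-D3(BJ)/def2-SVP by 0.2 kcal/mol; the sum with the median, 46.4 kcal/mol, is 0.6 kcal/mol off, within the allowance; for this one step adding the median widens the miss. This step belongs to the 32 steps counted. With the geometries unchanged, a better level, ωB97M-V/def2-TZVP, gives this step a barrier of 55.4 kcal/mol.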